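In `CNC(=O)[C@@H:8]([CH2:5][CH:7]=[CH2:9])[CH:6]=[CH2:4]` the carbon C8 carries three groups that matter here: the N-methyl amide carbonyl, a vinyl group made of C6 and C4, and an allyl group that begins at the methylene C5 and continues through C7 to the terminal C9. The two alkene units are therefore linked through the single bond C5-C8, and the open chain C4, C6, C8, C5, C7, C9 has a methylene carbon at each end. The product `CNC(=O)/[CH:8]=[CH:6]/[CH2:4][CH2:9][CH:7]=[CH2:5]` shows what becomes of this chain. The bond C9-C4 forms and the bond C5-C8 breaks. C8-C6 rises to a double bond and now stands next to the amide carbonyl. C7-C5 rises to a double bond at the free end of the chain. C6-C4 drops to a single bond, and C9-C7 drops to a single bond as well. The stereocentre drawn at C8 in the reactant is gone in the product, where C8 is an alkene carbon.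

At the saddle point the reacting atoms form a ring of six atoms, which the optimisation finds in a boat shape, with the amide carbonyl s-trans to the developing C8-C6 double bond; all geometries were optimised at B3LYP-D3(BJ)/def2-SVP in the gas phase. Two questions are open. How high is the barrier for a step that trades one carbon-carbon single bond for another? And how does that number depend on the level at which the energy is evaluated on these optimised structures?

A convention is needed at this point: unless something else is named, an energy here is an electronic energy at B3LYP-D3(BJ)/def2-SVP in the gas phase, and a barrier is counted from the reactant at its lowest located minimum. For the saddle point the calculation finds a barrier of 39.2 kcal/mol in electronic energy above the reactant at its lowest located minimum at B3LYP-D3(BJ)/def2-SVP in the gas phase. The two sides of the step are separated by a reaction energy of -1.6 kcal/mol in electronic energy between the separate, relaxed molecules of the two sides at B3LYP-D3(BJ)/def2-SVP in the gas phase.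

The other levels enter as single points. The hybrid with the triple-zeta basis set comes next and yields a barrier of 40.9 kcal/mol in electronic energy above the reactant at its lowest located minimum at PBE0-D3(BJ)/def2-TZVP//B3LYP-D3(BJ)/def2-SVP in the gas phase. Set against the geometry's own level, in electronic energy in the gas phase, the change from B3LYP-D3(BJ)/def2-SVP to PBE0-D3(BJ)/def2-TZVP//B3LYP-D3(BJ)/def2-SVP raises the barrier, counted from the reactant at its lowest located minimum, by 1.7 kcal/mol. For the step as a whole this level has a reaction energy of -2.1 kcal/mol in electronic energy between the separate, relaxed molecules of the two sides at PBE0-D3(BJ)/def2-TZVP//B3LYP-D3(BJ)/def2-SVP in the gas phase.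

The range-separated functional is available with both basis sets. With the first of them the saddle point has a barrier of 47.6 kcal/mol in electronic energy above the reactant at its lowest located minimum at ωB97X-D/def2-SVP//B3LYP-D3(BJ)/def2-SVP in the gas phase, and in electronic energy in the gas phase, the change from B3LYP-D3(BJ)/def2-SVP to ωB97X-D/def2-SVP//B3LYP-D3(BJ)/def2-SVP raises the barrier, counted from the reactant at its lowest located minimum, by 8.4 kcal/mol. The corresponding balance of the step is a reaction energy of -1.3 kcal/mol in electronic energy between the separate, relaxed molecules of the two sides at ωB97X-D/def2-SVP//B3LYP-D3(BJ)/def2-SVP in the gas phase. With the second basis set the result is a barrier of 46.1 kcal/mol in electronic energy above the reactant at its lowest located minimum at ωB97X-D/def2-TZVP//B3LYP-D3(BJ)/def2-SVP in the gas phase. Here in electronic energy in the gas phase, the change from B3LYP-D3(BJ)/def2-SVP to ωB97X-D/def2-TZVP//B3LYP-D3(BJ)/def2-SVP raises the barrier, counted from the reactant at its lowest located minimum, by 6.9 kcal/mol. What remains is the energy of the step, computed as a reaction energy of -1.8 kcal/mol in electronic energy between the separate, relaxed molecules of the two sides at ωB97X-D/def2-TZVP//B3LYP-D3(BJ)/def2-SVP in the gas phase.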